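`n1nc(n2nc(sc21)-c1ccccc1)-c1sc(N(C[CH:1]=[CH2:2])C(C)=O)[c:6]c1C`

What does it take for the radical carbon C6 to bond to C1? Start with the reaction as drawn: `n1nc(n2nc(sc21)-c1ccccc1)-c1sc(N(C[CH:1]=[CH2:2])C(C)=O)[c:6]c1C>>c1(sc2[c:6](c1C)[C@@H:1]([CH2:2])CN2C(=O)C)-c1n2c(nn1)sc(n2)-c1ccccc1`. What happens here is a closure of a five-membered ring by an aryl radical on an allyl group.

What do you see on the left? There is a five-membered ring with one sulfur atom, and C6 sits in it bearing no substituent. One ring neighbour of C6 carries a methyl group. The other ring neighbour carries a nitrogen, and that nitrogen bears an acetyl group and the allyl chain. The ring carbon beside sulfur holds a fused two-ring heterocycle with a phenyl group on it. In the allyl chain, a methylene group joins the nitrogen to C1, and C1 is double-bonded to the terminal carbon C2.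

Now compare the right side. Which bonds change? One bond forms, C1-C6. C2-C1 turns into a single bond. In the product, C2 is a methylene carbon hanging off the new ring, and it carries the open valence.

So what do you ask of the transition state? How far apart are C1 and C6 there, and how long is C2-C1? Take the alkene of the reactant, which has C2-C1 measuring 1.32 Å at the start of the path. The transition state has C1-C6 of length 2.30 Å at the saddle and a C2-C1 distance of 1.35 Å at the transition state. And the product? It has C1-C6 of length 1.52 Å at the end of the path and a C2-C1 distance of 1.49 Å in the path's last minimum.

Next come the energies, and you need their footing: the measure is gas-phase electronic energy, from the path's first minimum. The neural network potential OrbMol v2 supplied both energies and geometries. How high is the climb? For this ring closure the computation gives a barrier of 4.7 kcal/mol. And where does the step finish? It comes out with a reaction energy of -31.1 kcal/mol, from one end of the path to the other. The barrier belongs to a single initial conformer. The potential mimics ωB97M-V/def2-TZVPD.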